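`C[C:6]1=[C:4](C)[C@H:8](c2ccoc2)[C:1]1=O`

Start with C1-C8: that is the bond that has to break, and you find it in the drawing of the step, `C[C:6]1=[C:4](C)[C@H:8](c2ccoc2)[C:1]1=O>>C[C:6](/[C:4](C)=[CH:8]/c1ccoc1)=[C:1]=O`. The step drawn here, read from left to right, is an electrocyclic ring opening of a cyclobutenone to a vinylketene. What do you have on the left? A four-membered ring of C1, C6, C4 and C8. C1 is the carbonyl carbon. C6 and C4 share the ring's double bond, and each of them bears a methyl group. C8 is a stereocentre: it bears one hydrogen and a furan ring, attached through a beta carbon of the furan. What happens to the bonds between these atoms? C1-C8 breaks. C6-C4 drops to a single bond, while C1-C6 rises to a double bond and C4-C8 rises to a double bond. And what is new on the right? An open chain, in which C1 bears only its oxygen and C6, with a double bond to each, and C8 is an alkene carbon, no longer a stereocentre. Both barriers are electronic energies in the gas phase, counted from the minimum at the reactant end of the path, on geometries from B3LYP-D3(BJ)/def2-SVP. From B3LYP/def2-SVP to B3LYP-D3(BJ)/def2-SVP this step's barrier goes from 23.4 kcal/mol to 23.0 kcal/mol: by -0.4 kcal/mol. Among the 96 steps of its class computed alike the median move is -0.6 kcal/mol; between -1.0 kcal/mol and -0.3 kcal/mol lie eight of ten: this step lies inside that span. What carries over to a next step computed alike is the barrier at B3LYP/def2-SVP plus the class's median, with an allowance of 0.4 kcal/mol, as an estimate of the barrier at B3LYP-D3(BJ)/def2-SVP: the sum lay that near in eight of ten or more of the steps counted. For this step the sum of 23.4 kcal/mol and the median is 22.8 kcal/mol; the barrier at B3LYP-D3(BJ)/def2-SVP is 23.0 kcal/mol, 0.2 kcal/mol away, within the allowance; without the median the distance is 0.4 kcal/mol. This step is itself among the 96 steps counted.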